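In `CO[C:3]1=[C:9](C)[CH2:8][S:2](=O)(=O)[CH2:5]1>>CO[C:3]([C:9](C)=[CH2:8])=[CH2:5].O=[S:2]=O`, a methoxy group sits on C3 and a methyl group on C9, the two ring carbons joined by the double bond, while the methylene carbon C5 stands next to C3 and the methylene carbon C8 next to C9, each of them bonded to the sulfur atom S2. The step drawn here, read from left to right, is a cheletropic loss of sulfur dioxide from a 3-sulfolene to a diene. The reactant is a five-membered ring that holds one sulfur atom and four carbon atoms. S2 carries two oxygen atoms, each by a double bond. On the product side stand two separate molecules. One is the open-chain diene `[CH2:8]=[C:9](C)[C:3](=[CH2:5])OC`, whose four-carbon chain runs C5, C3, C9, C8, with a methylene end at C5 and another at C8. The other is sulfur dioxide, `O=[S:2]=O`, with S2 as its central atom. C8-S2 breaks and C5-S2 breaks. C8-C9 rises to a double bond, C3-C5 rises to a double bond, and C9-C3 drops to a single bond. No two atoms are bonded in the products that were unbonded in the reactant. One set of geometries, optimised at B3LYP-D3(BJ)/def2-SVP, serves both levels; all energies are electronic energies in the gas phase; a reaction energy is the difference between the separate, relaxed molecules of the two sides. This step's reaction energy reads 13.8 kcal/mol at M06-2X/def2-TZVP and 14.5 kcal/mol at ωB97M-V/def2-TZVP, a shift of +0.7 kcal/mol. For this class (493 counted steps), the median shift is +0.8 kcal/mol, with eight of ten between +0.4 kcal/mol and +1.5 kcal/mol; this step is among those counted and lies inside that span. With a further step of this class in hand, add 0.8 kcal/mol to its reaction energy at M06-2X/def2-TZVP to estimate the one at ωB97M-V/def2-TZVP, usually to within 0.7 kcal/mol, that span's farthest reach from its median; that margin is on the change of level alone. On this step: 13.8 kcal/mol plus 0.8 kcal/mol gives 14.6 kcal/mol; at ωB97M-V/def2-TZVP the calculation gives 14.5 kcal/mol, 0.1 kcal/mol away, inside the margin.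

How often such an estimate holds was counted on some computed cases of the class; for further cases it may hold less often.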